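Two bonds have to be made and two broken in `C[CH:2](C)[CH2:3][OH:5].O=[C:1]=[O:9]>>C[CH:2](C)[C:1](=O)[OH:9].[O:5]=[CH2:3]`: C2-C1 forms, O9-H5 forms, C2-C3 breaks and O5-H5 breaks. Two further bonds change as drawn: C3-O5 rises to a double bond and C1-O9 drops to a single bond. Read from the structures, C2, the carbon bearing the two methyl groups, exchanges C3 for C1 as its partner, while H5 passes from O5 to O9. The fragment made of C3 and O5 leaves as a separate molecule. At the saddle point the reacting atoms form a ring of six atoms.

The saddle point and the minima on both sides were optimised at B3LYP-D3(BJ)/def2-SVP; every other level in this discussion is a single point on those geometries. What this case can show is narrow: one saddle point, one set of structures, several levels. How high is the barrier at the level of the geometry? How far does that number differ at B3LYP/def2-SVP, at M06-2X/def2-TZVP and at ωB97M-V/def2-TZVP?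

The level is B3LYP-D3(BJ)/def2-SVP in the gas phase and the energies are given in electronic energy, unless something else is named; a barrier is counted from the separated molecules. The shifts come first, beginning with the level that shares its basis set with the geometry's own: in electronic energy in the gas phase, the change from B3LYP-D3(BJ)/def2-SVP to B3LYP/def2-SVP//B3LYP-D3(BJ)/def2-SVP raises the barrier, counted from the separated molecules, by 5.6 kcal/mol. Two levels remain, and each differs from the geometry's own in both functional and basis set. For the first of these, in electronic energy in the gas phase, the change from B3LYP-D3(BJ)/def2-SVP to M06-2X/def2-TZVP//B3LYP-D3(BJ)/def2-SVP raises the barrier, counted from the separated molecules, by 7.4 kcal/mol. For the second, in electronic energy in the gas phase, the change from B3LYP-D3(BJ)/def2-SVP to ωB97M-V/def2-TZVP//B3LYP-D3(BJ)/def2-SVP raises the barrier, counted from the separated molecules, by 8.2 kcal/mol.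

Now the barriers themselves, in the same order of levels, with the geometry's own level at the head. Keeping the structures of the saddle point and of the minima on both sides as B3LYP-D3(BJ)/def2-SVP gave them, the barrier in electronic energy above the separated molecules in the gas phase is 75.5 kcal/mol at B3LYP-D3(BJ)/def2-SVP, 81.0 kcal/mol at B3LYP/def2-SVP, 82.9 kcal/mol at M06-2X/def2-TZVP and 83.6 kcal/mol at ωB97M-V/def2-TZVP.

How far does the reaction energy differ from level to level? The calculation finds a reaction energy of 21.8 kcal/mol in electronic energy between the separate, relaxed molecules of the two sides at B3LYP-D3(BJ)/def2-SVP in the gas phase. Beside it stands a reaction energy of 21.8 kcal/mol in electronic energy between the separate, relaxed molecules of the two sides at B3LYP/def2-SVP//B3LYP-D3(BJ)/def2-SVP in the gas phase. Next comes a reaction energy of 23.4 kcal/mol in electronic energy between the separate, relaxed molecules of the two sides at M06-2X/def2-TZVP//B3LYP-D3(BJ)/def2-SVP in the gas phase. The remaining level gives a reaction energy of 22.6 kcal/mol in electronic energy between the separate, relaxed molecules of the two sides at ωB97M-V/def2-TZVP//B3LYP-D3(BJ)/def2-SVP in the gas phase.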